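Which bonds have to be made and which broken on the way across `CC(=O)/[CH:7]=[N+:1](/C)[O-:4].FC(F)(F)C(F)(F)[CH:8]=[CH2:3]>>CC(=O)[C@H:7]1[N:1](C)[O:4][C@@H:8](C(F)(F)C(F)(F)F)[CH2:3]1`?

As drawn, from left to right, this step is a 1,3-dipolar cycloaddition of a nitrone to an alkene.

C7-C3 and O4-C8 are the new bonds on the product side. C7-N1 and C3-C8 are double bonds on the left, and each drops to a single bond.

What does the nitrone bring to these bonds? Its reacting atoms run C7, N1, O4. C7 carries one hydrogen and an acetyl group. N1 carries a methyl group and a formal positive charge. O4 is bonded to N1 alone and has a formal negative charge.

What does the alkene bring? C3 is its methylene end, with two hydrogens. C8 carries one hydrogen and a pentafluoroethyl group, a chain of two carbons: the one bonded to C8 has two fluorines and the terminal one has three.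

What stands on the right? A single molecule with a five-membered ring, in which nitrogen and oxygen are neighbours. N1 now has three single bonds, to C7, to O4 and to its methyl group, and the formal charges are gone. O4 links N1 to C8. C3 is a ring methylene between C7 and C8, the two ring carbons that hold the acetyl and pentafluoroethyl groups. Each of these two carbons also has one hydrogen, and each is drawn as a stereocentre of defined configuration.

The two levels differ in how the energy is computed, not in the structures: the geometries are those of B3LYP-D3(BJ)/def2-SVP; the energies are electronic, in the gas phase; by reaction energy is meant the difference between the separate, relaxed molecules of the two sides.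

From B3LYP/def2-SVP to B3LYP-D3(BJ)/def2-SVP this step's reaction energy goes from -21.9 kcal/mol to -30.1 kcal/mol; the shift is -8.2 kcal/mol.

Over 482 counted steps of this class, the median shift is -7.4 kcal/mol and eight of ten fall between -9.0 kcal/mol and -6.1 kcal/mol; among those counted, this step lies inside that span.

For a further step of this class, its reaction energy at B3LYP/def2-SVP less 7.4 kcal/mol stands for the one at B3LYP-D3(BJ)/def2-SVP, give or take 1.6 kcal/mol, as far as that span reaches from the median; what the margin covers is the shift's spread among the counted steps, not the error of either level.

This step by the rule: -21.9 kcal/mol less 7.4 kcal/mol comes to -29.3 kcal/mol; at B3LYP-D3(BJ)/def2-SVP the calculation gives -30.1 kcal/mol; the difference, 0.8 kcal/mol, is inside the margin.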